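Which bonds have to be made and broken in `COC[C:5](=[O:9])/[CH:7]=[CH:6]\[O:8][Si:4](C)(C)C>>COC/[C:5]([O:9][Si:4](C)(C)C)=[CH:7]/[CH:6]=[O:8]`? O9-Si4 forms and O8-Si4 breaks. As drawn, from left to right, this step is a 1,5-shift of a silyl group between the two oxygens of a silyl enol ether of a 1,3-dicarbonyl compound.

What do you have on the left? The reactant is a ketone at C5, with O9 as its carbonyl oxygen. C5 also bears a methoxymethyl group and is joined to C7. C7 and C6 each carry one hydrogen and share a carbon-carbon double bond, and C6 bears O8. The drawing puts C5 and O8 cis across that double bond. O8 holds the silicon, and Si4 carries three methyl groups, which it keeps on both sides of the arrow.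

How are the two oxygens connected? Through three carbons: O9, C5, C7, C6 and O8 make one unbranched chain, with Si4 at the O8 end. What else has to change once the silicon has moved? Walk along that chain and you find four more bonds. O9-C5 drops to a single bond. C5-C7 rises to a double bond. C7-C6 drops to a single bond. C6-O8 rises to a double bond.

What is new on the right? Si4 now sits on O9, and C5 bears O9, the methoxymethyl group and the new double bond to C7. C6 and O8 form an aldehyde group at the end of the chain, and the drawing puts O9 and C6 cis across C5-C7.

The geometries come from B3LYP-D3(BJ)/def2-SVP; the barriers, electronic energies in the gas phase, count from the reactant at its lowest located minimum. -0.3 kcal/mol: by so much this step's barrier moves from B3LYP-D3(BJ)/def2-SVP, 11.3 kcal/mol, to ωB97M-V/def2-TZVP, 11.0 kcal/mol. That move has a median of +0.1 kcal/mol in its class (49 steps computed alike) and runs from -0.5 kcal/mol to +0.5 kcal/mol in eight of ten: this step lies inside that span. The class's median move, +0.1 kcal/mol, is small: what counts on a next step of this class computed alike is the allowance: the barrier at B3LYP-D3(BJ)/def2-SVP with the median added came within 0.6 kcal/mol of the barrier at ωB97M-V/def2-TZVP in eight of ten or more of these steps. For this step too the sum came within the allowance: 11.4 kcal/mol, 0.4 kcal/mol from its barrier at ωB97M-V/def2-TZVP.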